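What the forecaster could see was the reaction as drawn: `[BH3-:5][NH3+:3].COC[C:7](c1cc(F)cc(F)c1)=[O:1]>>[BH2:5][NH2:3].COC[C@H:7](c1cc(F)cc(F)c1)[OH:1]`. What it could not see was any number from the calculation. As drawn, from left to right, this step is a transfer of two hydrogens from an amine borane to a carbonyl group. Partner A is `[BH3-:5][NH3+:3]`, which bears N3, B5, H5 and H3, and partner B is `COC[C:7](=[O:1])c1cc(F)cc(F)c1`, which bears O1 and C7.

The drawing alone tells a fair amount. In partner A, N3 and B5 are joined and each carries three hydrogens, with a formal plus on N3 and a formal minus on B5. H3 sits on N3 and H5 sits on B5. In partner B, C7 is the carbonyl carbon, double-bonded to O1, and it bears a methoxymethyl group and a phenyl ring with two fluorines. The right side holds a small boron-nitrogen molecule that lacks H5 and H3, `[BH2:5][NH2:3]`, and the alcohol `COC[C@@H:7]([OH:1])c1cc(F)cc(F)c1`, in which C7 carries the former H5 and O1 carries the former H3. Two bonds form, H5-C7 and H3-O1, and two break, B5-H5 and H3-N3. C7-O1 drops to a single bond.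

The forecaster pictured both hydrogens moving in one pass. It reasoned that the fluorines on the ring and the ether oxygen of the methoxymethyl group would pull electron density from C7. That pull should make C7 a better target for hydride than the carbonyl carbon of a plain ketone and should trim the barrier somewhat. Conjugation of the ring with the carbonyl group would be lost on reduction, and the forecaster judged that this would work slightly against the gain. The forecaster reasoned that tying two molecules into one tight arrangement would carry an entropy penalty on top of the electronic barrier. It concluded that the free-energy barrier should be that penalty plus the electronic barrier of an activated ketone. The forecaster reasoned that O1 would become basic enough to pull H3 only once negative charge had reached it. A lagging proton should leave H3-O1 still long at the saddle point. The forecaster expected B5-H5 to be clearly stretched but still unbroken. The forecaster judged that the saddle point would sit roughly midway along the combined motion.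

Now to the calculation. The saddle point on this path carries a single imaginary frequency of 817i cm-1. Along the path the bonds change in one stage. H5-C7 makes up 40% of the stretching of the four forming and breaking bonds in the imaginary mode, and H3-O1 makes up 26% of the stretching of the four forming and breaking bonds in the imaginary mode. H3-N3 makes up 18% of the stretching of the four forming and breaking bonds in the imaginary mode, and B5-H5 makes up 16% of the stretching of the four forming and breaking bonds in the imaginary mode.

Next, the distances, one bond at a time. For the bond arriving on O1, the calculation gives an H3-O1 distance of 0.97 Å at the product end of the path and an H3-O1 distance of 1.35 Å at the transition state. The forecast of 1.52 Å for H3-O1 came out 0.17 Å too long. For the bond leaving boron, the optimised structures have a B5-H5 distance of 1.23 Å at the reactant end of the path and a B5-H5 distance of 1.37 Å at the transition state. The forecast of 1.40 Å for B5-H5 came out 0.03 Å too long, which counts as a hit. On nitrogen, the bond that gives up its hydrogen shows an H3-N3 distance of 1.03 Å at the reactant end of the path and an H3-N3 distance of 1.16 Å at the transition state. On carbon, the bond that takes up the other hydrogen shows an H5-C7 distance of 1.40 Å and an H5-C7 distance of 1.11 Å at the product end of the path.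

Distances alone leave open how much of each bond is really there. The bond orders are of Wiberg's kind, in the IAO basis and the charges are IAO charges, at B3LYP-D3(BJ)/def2-SVP. The bond order of H3-O1 at the transition state, 0.31, is smaller than that of H5-C7, 0.41, and the bond order of B5-H5 at the transition state, 0.51, is smaller than that of H3-N3, 0.59. Two bonds between heavy atoms carry a bond order of 1.33 for C7-O1 at the transition state and a bond order of 0.92 for B5-N3.

How far has each bond come? B5-H5 stands at 47% of its change in bond order, and H5-C7 stands at 44% of its change in bond order. H3-O1 stands at 31% of its change in bond order, and H3-N3 stands at 30% of its change in bond order. At the transition state, H3-N3 is less advanced than B5-H5, and at the transition state, H3-O1 is less advanced than B5-H5. Along the path H3-O1 and H3-N3 change together. The four forming and breaking bonds have made 38% of their change in bond order on average at the transition state. The blind forecast that the transition state would be central does not hold: this is an early transition state.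

What does it cost to bring the two partners to this point? What follows is free energy (low modes after Grimme, 1 atm) at ωB97M-V/def2-TZVP on geometries from B3LYP-D3(BJ)/def2-SVP in the gas phase wherever nothing else is named, with each barrier counted from the separated molecules. The electronic distortion energy of partner A at B3LYP-D3(BJ)/def2-SVP in the gas phase, 21.4 kcal/mol, is larger than that of partner B, 14.9 kcal/mol. Set against this stands an electronic interaction energy of -35.7 kcal/mol between the two distorted partners at the transition state at B3LYP-D3(BJ)/def2-SVP in the gas phase. For the step as a whole, the calculation arrives at a reaction energy in free energy (low modes after Grimme, 1 atm) between the separate, relaxed molecules of the two sides at ωB97M-V/def2-TZVP//B3LYP-D3(BJ)/def2-SVP in the gas phase that comes to -21.8 kcal/mol.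

That leaves the height of the pass. Keeping the structures of the saddle point and of the minima on both sides as B3LYP-D3(BJ)/def2-SVP gave them, the barrier in free energy (low modes after Grimme, 1 atm) above the separated molecules in the gas phase is 11.4 kcal/mol at B3LYP-D3(BJ)/def2-SVP, 13.8 kcal/mol at M06-2X/6-311+G(d,p), 14.5 kcal/mol at M06-2X/def2-TZVP, 11.0 kcal/mol at PBE0-D3(BJ)/def2-TZVP and 16.4 kcal/mol at ωB97M-V/def2-TZVP. The blind forecast of 26.0 kcal/mol for the barrier in free energy (low modes after Grimme, 1 atm) above the separated molecules at ωB97M-V/def2-TZVP//B3LYP-D3(BJ)/def2-SVP in the gas phase came out 9.6 kcal/mol too high.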